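The bond to make in `C/[CH:11]=[CH:4]/[CH:3]=[CH:2]\[CH:6]=[CH:5]/[CH:8]=[CH2:10]>>C[C@H:11]1[CH2:10]\[CH:8]=[CH:5]/[CH:6]=[CH:2]\[CH:3]=[CH:4]/1` is C10-C11, and nothing has to break outright. C10 is the methylene end of the chain and C11 is the carbon that bears the methyl group, so the chain closes to a ring of eight carbons. C8-C5 rises to a double bond, and so do C6-C2 and C3-C4. C10-C8 drops to a single bond, and so do C5-C6, C2-C3 and C4-C11.

The step drawn here, read from left to right, is an 8 pi electrocyclic ring closure of an octatetraene. The barrier is counted from the lowest conformer of the tetraene; the reactant end of the computed path is a coiled form of the chain that lies above that conformer, so a height counted from that end is smaller and is not the barrier of the reaction.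

How high is the saddle point of this step? The saddle point and the minima on both sides were optimised at B3LYP-D3(BJ)/def2-SVP, and each further level below is a single point on those structures. From here on, what follows is electronic energy at B3LYP-D3(BJ)/def2-SVP in the gas phase, with each barrier counted from the reactant at its lowest located minimum, wherever nothing else is named. The optimised structures give a barrier of 13.0 kcal/mol at B3LYP-D3(BJ)/def2-SVP in the gas phase, in electronic energy, above the reactant at its lowest located minimum. Beside it stands a -8.1 kcal/mol reaction energy at B3LYP-D3(BJ)/def2-SVP in the gas phase, in electronic energy, between the reactant and the product, each at its lowest located minimum.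

What does B3LYP-D3(BJ)/def2-TZVP, where the basis set alone differs, make of the saddle point? This single point brings a barrier of 14.3 kcal/mol at B3LYP-D3(BJ)/def2-TZVP//B3LYP-D3(BJ)/def2-SVP in the gas phase, in electronic energy, above the reactant at its lowest located minimum. With it goes a -5.1 kcal/mol reaction energy at B3LYP-D3(BJ)/def2-TZVP//B3LYP-D3(BJ)/def2-SVP in the gas phase, in electronic energy, between the reactant and the product, each at its lowest located minimum. In electronic energy in the gas phase, the change from B3LYP-D3(BJ)/def2-SVP to B3LYP-D3(BJ)/def2-TZVP//B3LYP-D3(BJ)/def2-SVP raises the barrier, counted from the reactant at its lowest located minimum, by 1.3 kcal/mol.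

Back with the basis set of the geometry's own level, what does PBE0-D3(BJ)/def2-SVP make of the saddle point? Here the calculation has a barrier of 12.1 kcal/mol at PBE0-D3(BJ)/def2-SVP//B3LYP-D3(BJ)/def2-SVP in the gas phase, in electronic energy, above the reactant at its lowest located minimum. Next to that comes a -13.4 kcal/mol reaction energy at PBE0-D3(BJ)/def2-SVP//B3LYP-D3(BJ)/def2-SVP in the gas phase, in electronic energy, between the reactant and the product, each at its lowest located minimum. In electronic energy in the gas phase, the change from B3LYP-D3(BJ)/def2-SVP to PBE0-D3(BJ)/def2-SVP//B3LYP-D3(BJ)/def2-SVP moves the barrier, counted from the reactant at its lowest located minimum, by 0.9 kcal/mol: the two values count as about the same.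

That basis set also serves ωB97X-D/def2-SVP: how high is the saddle point there? This single point carries a barrier of 14.7 kcal/mol at ωB97X-D/def2-SVP//B3LYP-D3(BJ)/def2-SVP in the gas phase, in electronic energy, above the reactant at its lowest located minimum. Then comes a -14.7 kcal/mol reaction energy at ωB97X-D/def2-SVP//B3LYP-D3(BJ)/def2-SVP in the gas phase, in electronic energy, between the reactant and the product, each at its lowest located minimum. In electronic energy in the gas phase, the change from B3LYP-D3(BJ)/def2-SVP to ωB97X-D/def2-SVP//B3LYP-D3(BJ)/def2-SVP raises the barrier, counted from the reactant at its lowest located minimum, by 1.7 kcal/mol.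

And ωB97M-V/def2-TZVP, which shares its basis set with the first single point? On the same structures it yields a barrier of 16.8 kcal/mol at ωB97M-V/def2-TZVP//B3LYP-D3(BJ)/def2-SVP in the gas phase, in electronic energy, above the reactant at its lowest located minimum. Alongside stands a -12.3 kcal/mol reaction energy at ωB97M-V/def2-TZVP//B3LYP-D3(BJ)/def2-SVP in the gas phase, in electronic energy, between the reactant and the product, each at its lowest located minimum. In electronic energy in the gas phase, the change from B3LYP-D3(BJ)/def2-SVP to ωB97M-V/def2-TZVP//B3LYP-D3(BJ)/def2-SVP raises the barrier, counted from the reactant at its lowest located minimum, by 3.8 kcal/mol.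

One level remains, M06-2X/6-311+G(d,p), with a basis set of its own: which values belong to it? The single point there holds a barrier of 15.1 kcal/mol at M06-2X/6-311+G(d,p)//B3LYP-D3(BJ)/def2-SVP in the gas phase, in electronic energy, above the reactant at its lowest located minimum. Beside this barrier stands a -11.6 kcal/mol reaction energy at M06-2X/6-311+G(d,p)//B3LYP-D3(BJ)/def2-SVP in the gas phase, in electronic energy, between the reactant and the product, each at its lowest located minimum. In electronic energy in the gas phase, the change from B3LYP-D3(BJ)/def2-SVP to M06-2X/6-311+G(d,p)//B3LYP-D3(BJ)/def2-SVP raises the barrier, counted from the reactant at its lowest located minimum, by 2.1 kcal/mol.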